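Study notes on one step, mostly for later me. All the forecaster had to work from: the structures, the bonds that change, the level, the medium and the question; the numbers of the calculation stayed out of its sight.

The step: `C[N+:9](=[CH2:2])[N-:7]C(=O)C(F)(F)F.C1CC1[C:5]#[CH:1]>>C[N:9]1[CH2:2][CH:1]=[C:5](C2CC2)[N:7]1C(=O)C(F)(F)F`. The step drawn here, read from left to right, is a 1,3-dipolar cycloaddition of an azomethine imine to an alkyne. Partner A is `[CH2:2]=[N+:9](C)[N-:7]C(=O)C(F)(F)F`, which bears C2, N7 and N9, and partner B is `[CH:1]#[C:5]C1CC1`, which bears C1 and C5.

Reading the drawing: in partner A the methylene carbon C2 is double-bonded to N9, which carries a methyl group and the formal plus charge, and N7 carries the formal minus charge and the trifluoroacetyl group. In partner B the triple bond C1-C5 has a hydrogen on C1, and C5 bears the cyclopropyl group. Two bonds form, C2-C1 and N7-C5. On the product side C2-N9 is drawn single and C1-C5 is drawn double. The product holds a five-membered ring.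

The forecaster reasoned that the trifluoroacetyl group would pull electron density away from N7, and that this would leave N7 a weak nucleophile with C2 as the most electrophilic site. It expected the alkyne to act as a mild nucleophile. The cyclopropyl group on C5 should relieve positive charge building on that carbon. So electrons should flow from C1 into C2, and N7 should close onto C5 behind that. The forecaster concluded that C2-C1 would be the more advanced bond at the transition state, with N7-C5 lagging noticeably as the longer of the two. For the barrier, the forecaster judged that a stiff, weakly polarized alkyne would keep the climb from being trivially low. It reasoned that the matched polarization and the strongly exothermic closing of two sigma bonds should still keep the step out of the difficult range. The forecaster reasoned that both bonds would still be long and the alkyne would have only begun to bend, and it concluded that the transition state would be central.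

Now the calculation. Unless the sentence names something else, read every energy as electronic energy at ωB97M-V/def2-TZVP on geometries from B3LYP-D3(BJ)/def2-SVP in the gas phase and every barrier as measured from the separated molecules. The path has a single stage. For the separate partners, the gap from the HOMO of partner A to the LUMO of partner B at B3LYP-D3(BJ)/def2-SVP, 7.9 eV, is larger than the gap from the HOMO of partner B to the LUMO of partner A at B3LYP-D3(BJ)/def2-SVP, 4.6 eV.

Next the height of the path: the climb comes out as a barrier of 9.9 kcal/mol at ωB97M-V/def2-TZVP//B3LYP-D3(BJ)/def2-SVP in the gas phase, in electronic energy, above the separated molecules. The blind forecast of 16.0 kcal/mol for the barrier in electronic energy above the separated molecules at ωB97M-V/def2-TZVP//B3LYP-D3(BJ)/def2-SVP in the gas phase proved 6.1 kcal/mol too high. Across the whole reaction the calculation gives a reaction energy of -59.2 kcal/mol at ωB97M-V/def2-TZVP//B3LYP-D3(BJ)/def2-SVP in the gas phase, in electronic energy, between the separate, relaxed molecules of the two sides.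

Turning to the geometry of the saddle point, the optimised structure has C2-C1 measuring 2.03 Å at the transition state. The forecast of 2.20 Å for C2-C1 proved 0.17 Å too long. That bond finishes with C2-C1 measuring 1.50 Å at the product end of the path. On the nitrogen side the computed structure shows N7-C5 measuring 2.74 Å at the transition state. The forecast of 2.55 Å for N7-C5 proved 0.19 Å too short. Its end point is N7-C5 measuring 1.43 Å at the product end of the path.

Charges are IAO charges and bond orders are Wiberg bond orders in the IAO basis, at B3LYP-D3(BJ)/def2-SVP. In those terms the saddle point shows a bond order of 0.42 for C2-C1 at the transition state and a bond order of 0.12 for N7-C5. The bonds inherited from the reactants stand at a bond order of 1.37 for C2-N9 and a bond order of 2.46 for C1-C5. Across the partners, partner B has given up 0.11 e of charge at the transition state. The saddle point has a single imaginary frequency of 403i cm-1, and of the stretching of the two forming bonds in the imaginary mode, C2-C1 makes up 90%. As to progress, C2-C1 has covered 41% of the way to its product bond order at the transition state, and N7-C5 has covered 12% of the way to its product bond order. The two forming bonds have made 26% of their change in bond order on average. The blind forecast that the transition state would be central does not hold: the transition state is early.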